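`C[Si](C)(C)[C:3]1=[C:1](C(F)(F)F)[O:4][C:9](=[O:2])[C:7]1=O`

On the carbon-carbon double bond of the reactant, C3 bears a trimethylsilyl group and C1 a trifluoromethyl group, in the reaction as drawn: `C[Si](C)(C)[C:3]1=[C:1](C(F)(F)F)[O:4][C:9](=[O:2])[C:7]1=O>>C[Si](C)(C)[C:3]([C:1](C(F)(F)F)=[O:4])=[C:7]=O.[C-:9]#[O+:2]`. As drawn, from left to right, this step is a loss of carbon monoxide from a furan-2,3-dione to an alpha-oxoketene. The reactant is one neutral molecule, a five-membered ring of four carbons and one oxygen. No ring atom bears hydrogen. The two carbonyl carbons, C9 with its oxygen O2 and C7 with an oxygen that carries no label, stand side by side in the ring, and C9 is the one bonded to the ring oxygen O4. Two bonds break, O4-C9 and C9-C7, the two ring bonds at C9. C9 and O2 make up one product, carbon monoxide, `[C-:9]#[O+:2]`, drawn with a formal negative charge on C9 and a formal positive charge on O2. C9-O2, a double bond in the reactant, is a triple bond there. The other product, `C[Si](C)(C)[C:3](=[C:7]=O)[C:1](=[O:4])C(F)(F)F`, holds no ring. No two atoms unbonded in the reactant are bonded on the product side. O4-C1 rises to a double bond: O4, a ring oxygen in the reactant, is a carbonyl oxygen in the product, on the carbon that holds the trifluoromethyl group. C3-C1 drops to a single bond. C7-C3 rises to a double bond, and C7, with the carbon-oxygen double bond it carries in the reactant as well, is the middle carbon of the ketene unit.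

Throughout this class one molecule becomes two; for both reaction energies the reactant side's energy is taken off the product side's: a difference between the separate, relaxed molecules of the two sides; everything here is at B3LYP-D3(BJ)/def2-SVP in the gas phase, the geometries and harmonic frequencies too; each species counts as an ideal gas at 1 atm, 298.15 K. In electronic energy the reaction energy is 10.4 kcal/mol, in free energy -5.3 kcal/mol: this step's correction comes to -15.7 kcal/mol. -13.3 kcal/mol is the entropy term by itself: splitting one molecule into two trades vibration for translation and rotation; beside the entropy term stands -2.4 kcal/mol of zero-point energy and thermal enthalpy. Over all 8,144 computed steps in which one molecule becomes two, whatever their class, none larger than 24 non-hydrogen atoms, the median correction is -15.1 kcal/mol, four in five from -17.1 kcal/mol to -13.3 kcal/mol; so a step of no known class is estimated by its electronic reaction energy less 15.1 kcal/mol, with 2.0 kcal/mol as the margin. The margin is too narrow for some kinds of splitting, though, which take off about 18 kcal/mol. In this one class 350 steps are counted: median correction -15.7 kcal/mol, four fifths of them between -16.2 kcal/mol and -14.9 kcal/mol; the step told here stands inside that range. On a further step of the class the estimate of the reaction energy in free energy is its electronic reaction energy less 15.7 kcal/mol, give or take 0.8 kcal/mol, that range's farthest reach from its median; the margins told here describe the correction's spread, not the reaction energy's accuracy. On this step, by the count of molecules alone, 10.4 kcal/mol less 15.1 kcal/mol gives -4.7 kcal/mol, 0.6 kcal/mol from the computed -5.3 kcal/mol: inside the count's margin of 2.0 kcal/mol. With the class's median, 10.4 kcal/mol less 15.7 kcal/mol, the estimate for this step, -5.3 kcal/mol, meets the computed value to the tenth; of the two the class's rule lands nearer. This step's electronic reaction energy is better taken from ωB97M-V/def2-TZVP, which on the same geometries gives +3.1 kcal/mol.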